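The question: how high is the barrier of the step `CCC(=O)/[CH:2]=[CH:6]\[O:9][CH2:3][C:7]#[CH:8]>>CCC(=O)[C@@H:2]([CH:8]=[C:7]=[CH2:3])[CH:6]=[O:9]`, and how do its bonds change along the path?

In `CCC(=O)/[CH:2]=[CH:6]\[O:9][CH2:3][C:7]#[CH:8]`, C2 carries a propanoyl group and is joined by a double bond to C6. C6 carries the ether oxygen O9, O9 carries the methylene carbon C3, and C3 is joined to the alkyne carbon C7, whose triple bond runs to the terminal carbon C8. The new bond C2-C8 forms and O9-C3 breaks; C6-O9 and C3-C7 each rise to a double bond, C7-C8 drops from a triple to a double bond, and C2-C6 drops to a single bond. In `[CH2:3]=[C:7]=[CH:8][C@@H:2]([CH:6]=[O:9])C(=O)CC`, C6 and O9 make up an aldehyde group, C3, C7 and C8 make up an allene, and C2 is a stereocentre carrying the propanoyl group. At the transition state the reacting atoms form a ring of six atoms, and the propanoyl carbonyl group is s-trans to the reacting C2-C6 double bond. As drawn, from left to right, this step is a propargyl Claisen-type [3,3]-sigmatropic rearrangement to an allene.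

The forecaster argued that the lone pair on O9 should push toward C6 and assist the cleavage of O9-C3, and that the alkyne should be a poor acceptor of the incoming carbon. It concluded that O9-C3 would change before C2-C8. The forecaster mistook the aldehyde, which sits on the saturated carbon C2, for a conjugated one, and reasoned that the drive toward it and the cost of turning the alkyne into an allene should offset each other, so the transition state should be central. The forecaster reasoned that a propargyl ether should rearrange less readily than an allyl one, so the barrier should be somewhat raised. It concluded that a single stage with no intermediate would carry the whole step.

Now to the path: barriers are counted from the minimum at the reactant end of the path; unless something else is named they are given in electronic energy, in the gas phase, at B3LYP-D3(BJ)/def2-SVP. Charges are IAO charges and bond orders are Wiberg bond orders in the IAO basis.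

Where does the transition state lie? The transition state lies at 37% of the stretch of the path in which the bonds change. The blind forecast that the transition state would be central does not hold: judged by how far the bond changes have come at the transition state, 38% on average (under 40% early, over 60% late), the transition state is early; the per cent of the stretch says where it lies on the way, which is another measure.

How high is the barrier? The calculation gives a 31.5 kcal/mol barrier in electronic energy above the minimum at the reactant end of the path at ωB97M-V/def2-TZVP//B3LYP-D3(BJ)/def2-SVP in the gas phase. The path's own barrier is a 27.5 kcal/mol barrier in electronic energy above the minimum at the reactant end of the path at B3LYP-D3(BJ)/def2-SVP in the gas phase. The blind forecast of 30.0 kcal/mol for the barrier in electronic energy above the minimum at the reactant end of the path at B3LYP-D3(BJ)/def2-SVP in the gas phase came out 2.5 kcal/mol too high.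

As for the sequence along the path, the blind forecast that O9-C3 would change before C2-C8 along the path has the numbers leaning in its favour: the bond orders beyond the saddle point put O9-C3 ahead, though it does not lead by enough on every measure for a firm call. The forecast that the path would run in one stage holds: along the path the bonds change in one stage.

Beyond the saddle point, the bonds to look at are C2-C8 and O9-C3: at 49% of the stretch of the path in which the bonds change the electronic energy at B3LYP-D3(BJ)/def2-SVP in the gas phase is 25.4 kcal/mol above the minimum at the reactant end of the path, with C2-C8 at 2.12 Å (bond order 0.44), O9-C3 at 1.96 Å (0.33). Then, for these same bonds C2-C8 and O9-C3, at 99% of that stretch the energy is -5.6 kcal/mol, with C2-C8 at 1.56 Å (bond order 0.91), O9-C3 at 2.45 Å (0.03).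

At 99% of that stretch the path is not yet at its end: the energy there lies 13.8 kcal/mol above the minimum at the product end of the path. For the whole step the calculation gives a reaction energy in electronic energy between the minima at the two ends of the path at B3LYP-D3(BJ)/def2-SVP in the gas phase that comes to -19.4 kcal/mol.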